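`C1CC1[N+:4](=[CH2:1])[O-:3].COC(=O)C[C:8]#[C:2]C`

Does O3 of `C1CC1[N+:4](=[CH2:1])[O-:3]` bond to C8 or to C2 of `COC(=O)C[C:8]#[C:2]C`?

That is the fork, and I pin it down from the drawing. C1 is a methylene end, double-bonded to N4. N4 carries a formal plus charge, O3 a formal minus charge, and a three-membered carbon ring is attached to N4. I now have a three-atom unit, C1, N4 and O3, with two ends that can bond. C2 and C8 share a triple bond. C2 carries a methyl group. C8 carries a methylene group attached to the methyl ester.

Each end of the unit takes one carbon of the triple bond. There are two ways to pair them. I write out one of them: `C1CC1[N+:4](=[CH2:1])[O-:3].COC(=O)C[C:8]#[C:2]C>>COC(=O)C[C:8]1=[C:2](C)[CH2:1][N:4](C2CC2)[O:3]1`. Here C1-C2 forms and O3-C8 forms. The product is `COC(=O)C[C:8]1=[C:2](C)[CH2:1][N:4](C2CC2)[O:3]1`. Its ring has five atoms: O3, N4, C1, C2 and C8. The ester arm stands on the ring carbon bound to O3, and the methyl group on the ring carbon bound to C1.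

Now the other pairing: `C1CC1[N+:4](=[CH2:1])[O-:3].COC(=O)C[C:8]#[C:2]C>>COC(=O)C[C:8]1=[C:2](C)[O:3][N:4](C2CC2)[CH2:1]1`. Here C1-C8 forms and O3-C2 forms. The product is `COC(=O)C[C:8]1=[C:2](C)[O:3][N:4](C2CC2)[CH2:1]1`. The methyl group now stands on the ring carbon bound to O3, and the ester arm on the ring carbon bound to C1. On either path, C1-N4 drops to a single bond and C2-C8 goes from triple to double. Each path makes two new bonds. The difference is who pairs with whom. I commit to that as the whole contrast between the two drawings.

Two things are open. Bond changes need a scale, and I fix it now: the bond orders are of Wiberg's kind, in the IAO basis, at B3LYP-D3(BJ)/def2-SVP. How far has each new bond come at each transition state? And how high does each saddle point stand?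

I begin with the geometry of path 1. The reacting atoms form a ring of five atoms, and the optimised structure has C1-C2 at 2.13 Å and O3-C8 at 2.14 Å at the transition state of path 1. C1-C2 has covered 37% of the way to its product bond order, and O3-C8 has covered 29% of the way to its product bond order.

I turn to path 2. Its reacting atoms also form a ring of five atoms. I read off C1-C8 at 2.12 Å and O3-C2 at 2.16 Å at the transition state of path 2. C1-C8 has covered 38% of the way to its product bond order, and O3-C2 has covered 28% of the way to its product bond order.

Where do the two saddle points stand on their paths? The transition state is early in both paths.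

Now the heights. I need one convention for every energy from here on: energies are given in electronic energy at ωB97M-V/def2-TZVP//B3LYP-D3(BJ)/def2-SVP in the gas phase and a barrier is counted from the separated molecules, unless something else is named. Both paths start from the same two molecules. What separates the two saddle points in height? Going from path 1 to path 2 lowers the barrier in electronic energy above the separated molecules at ωB97M-V/def2-TZVP//B3LYP-D3(BJ)/def2-SVP in the gas phase by 1.2 kcal/mol, from 13.9 kcal/mol to 12.7 kcal/mol. That settles the verdict for me: path 2 is favoured over path 1, of the paths computed.

I look at the barriers once more. The barrier in electronic energy above the separated molecules at B3LYP-D3(BJ)/def2-SVP in the gas phase on path 1, 8.0 kcal/mol, and that on path 2, 7.4 kcal/mol, are about the same.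

One question remains, on the two products I drew at the start. How do their energies compare? The reaction energy in electronic energy between the separate, relaxed molecules of the two sides at ωB97M-V/def2-TZVP//B3LYP-D3(BJ)/def2-SVP in the gas phase on path 1, -52.1 kcal/mol, and that on path 2, -52.4 kcal/mol, are about the same.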